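`N[O:2][CH:5](O)[CH:9]=[O:6]`

The bonds that change in this step lie in a ring of four reacting atoms at the saddle point: O2, C5, O6 and C9. The reactant `N[O:2][CH:5](O)[CH:9]=[O:6]` carries the aminooxy oxygen O2 and a hydroxyl group on C5, and C5 is joined to the aldehyde carbon C9, whose carbonyl oxygen is O6. In the product `N[O:2][CH:9]1[O:6][CH:5]1O` the aminooxy group stands on C9, and O6 bridges C9 and C5. Reading the two structures against each other, C9-O2 forms and C5-O6 forms, while C5-O2 breaks; C9-O6, drawn double in the reactant, drops to a single bond. The carbon-carbon link between C5 and C9 is kept throughout, so the product holds a three-membered ring of two carbons and one oxygen. In short, `N[O:2][CH:5](O)[CH:9]=[O:6]>>N[O:2][CH:9]1[O:6][CH:5]1O` moves one oxygen substituent to the neighbouring carbon and closes the carbonyl oxygen onto the carbon it left.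

The saddle point and the minima on both sides were optimised at B3LYP-D3(BJ)/def2-SVP; every other level treated below is a single point on those geometries. Two things are open. How high is the barrier of such a shift, and how does the figure differ among the levels at hand? What does the step cost between its two end minima? A convention has to come ahead of any energy: the level is B3LYP-D3(BJ)/def2-SVP in the gas phase and the energies are given in electronic energy, unless something else is named; a barrier is counted from the minimum at the reactant end of the path.

For the barrier, on the geometries optimised at B3LYP-D3(BJ)/def2-SVP, the saddle point's and those of the minima on both sides, the barrier in electronic energy above the minimum at the reactant end of the path in the gas phase comes to 51.4 kcal/mol at B3LYP-D3(BJ)/def2-SVP, 51.2 kcal/mol at B3LYP/def2-SVP, 58.8 kcal/mol at M06-2X/def2-TZVP and 56.1 kcal/mol at ωB97M-V/def2-TZVP.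

The reaction energies form a second set of figures. At the geometry's own level the calculation gives a reaction energy in electronic energy between the minima at the two ends of the path at B3LYP-D3(BJ)/def2-SVP in the gas phase that comes to 15.5 kcal/mol. With the dispersion term left out, the step has a reaction energy in electronic energy between the minima at the two ends of the path at B3LYP/def2-SVP//B3LYP-D3(BJ)/def2-SVP in the gas phase that comes to 15.1 kcal/mol. The next single point yields a reaction energy in electronic energy between the minima at the two ends of the path at M06-2X/def2-TZVP//B3LYP-D3(BJ)/def2-SVP in the gas phase that comes to 11.8 kcal/mol. The last level of the series returns a reaction energy in electronic energy between the minima at the two ends of the path at ωB97M-V/def2-TZVP//B3LYP-D3(BJ)/def2-SVP in the gas phase that comes to 13.9 kcal/mol.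

What remains is the set of shifts of the barrier against the geometry's own level, taken in the same order. As to the dispersion term, at B3LYP-D3(BJ)/def2-SVP, in electronic energy, the D3(BJ) dispersion term moves the barrier, counted from the minimum at the reactant end of the path, by 0.2 kcal/mol, which counts as about the same. For the second of the other levels, set against B3LYP-D3(BJ)/def2-SVP, M06-2X/def2-TZVP//B3LYP-D3(BJ)/def2-SVP raises the barrier, counted from the minimum at the reactant end of the path, by 7.4 kcal/mol, both in electronic energy in the gas phase. These statements concern this one saddle point and these levels alone, and no ranking of the levels is drawn from them. For the third, set against B3LYP-D3(BJ)/def2-SVP, ωB97M-V/def2-TZVP//B3LYP-D3(BJ)/def2-SVP raises the barrier, counted from the minimum at the reactant end of the path, by 4.7 kcal/mol, both in electronic energy in the gas phase.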